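Let us put the two ylides side by side on the board: `[CH2-:3]/[N+:2](C)=[CH:6]\C#N` carries a cyano group on C6, and `[CH2-:3]/[N+:2](C)=[CH:6]\[C:5](C)=[O:9]` carries an acetyl group there, with C5 as its carbonyl carbon and O9 as its oxygen. Everything else is shared. N2 bears a methyl group, C3 is a bare methylene end, and the partner in both cases is propyne, `[CH:1]#[C:4]C`, with C1 as its terminal carbon and C4 as the carbon bearing the methyl group. Two bonds form: C6-C4 and C3-C1. The whole cyano case reads `C/[N+:2]([CH2-:3])=[CH:6]/C#N.C[C:4]#[CH:1]>>C[N:2]1[CH2:3][CH:1]=[C:4](C)[C@@H:6]1C#N` on the board. The product is drawn with a five-membered ring that holds one nitrogen.

Where does the one change sit? The varied group stands directly on C6, an atom that gains a bond in this step.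

Before any numbers, we can follow a forecaster who worked from the structures alone. The forecaster reasoned that the acetyl group would spread the charge of the ylide out more strongly than the cyano group. The forecaster argued that this deeper stabilization would leave the ylide less willing to give up electron density to propyne. The forecaster thought that the acetyl group would suffer more at C6, where the forming bond would point at the methyl-bearing carbon C4. Both effects should push the same way. The forecaster concluded that the cyano member would have the lower barrier, and it guessed a size for the gap.

The level is ωB97M-V/def2-TZVP//B3LYP-D3(BJ)/def2-SVP in the gas phase and the energies are given in electronic energy, unless something else is named; a barrier is counted from the separated molecules. The blind forecast that the cyano member would have the lower barrier holds: the barrier in electronic energy above the separated molecules at ωB97M-V/def2-TZVP//B3LYP-D3(BJ)/def2-SVP in the gas phase for the acetyl member, 8.1 kcal/mol, is higher than that for the cyano member, 4.6 kcal/mol. As for the size of the gap, the blind forecast of 1.5 kcal/mol for the gap by which the cyano member would lie below the other, both barriers taken in electronic energy above the separated molecules at ωB97M-V/def2-TZVP//B3LYP-D3(BJ)/def2-SVP in the gas phase, came out 2.0 kcal/mol too small, which counts as a hit. Going from the cyano group to the acetyl group on C6, the barrier in electronic energy above the separated molecules at ωB97M-V/def2-TZVP//B3LYP-D3(BJ)/def2-SVP in the gas phase of the acetyl member lies 3.5 kcal/mol above that of the cyano member.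

Now we look at each transition state. Bond orders are Wiberg bond orders in the IAO basis and charges are IAO charges, at B3LYP-D3(BJ)/def2-SVP. We begin at the atom that carries the group, then take C4 and C1 on the alkyne. The two members are about the same in the mean share of their change in bond order that the two forming bonds have made, the charge on C6, the charge on C4 and the charge on C1, all at the transition state. And where on the path do the two saddle points stand? The transition state is early in both members.

We walk to the far end of the ylide. C3 sits two bonds away from C6, through N2, and it is the atom that closes C3-C1. Here the charge on C3 at the transition state of the cyano member, -0.22 e, is more negative than that at the transition state of the acetyl member, -0.19 e.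

How evenly do the two forming bonds change in each member? The synchronicity at the transition state of the cyano member, 0.81, is larger than that at the transition state of the acetyl member, 0.74.

And where does the step end, once the ring is closed? The reaction energy in electronic energy between the separate, relaxed molecules of the two sides at ωB97M-V/def2-TZVP//B3LYP-D3(BJ)/def2-SVP in the gas phase for the cyano member, -76.0 kcal/mol, is lower than that for the acetyl member, -70.8 kcal/mol.

We come back to the two barriers once more: the barrier in electronic energy above the separated molecules at B3LYP-D3(BJ)/def2-SVP in the gas phase for the cyano member, 1.9 kcal/mol, is lower than that for the acetyl member, 4.4 kcal/mol.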